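Notes to self, reading the drawing before anything else: `c1c(C#N)cc(N(C)C)c2c1c(c(CO)c[n:7]2)NCc1ccc(c(Cl)c1)OC.[CH3:8][Cl:5]>>c1cc(c(Cl)cc1CNc1c(CO)c[n+:7](c2c(cc(cc12)C#N)N(C)C)[CH3:8])OC.[Cl-:5]`. N7 is bonded to two ring atoms and carries no substituent. Going round the ring from N7, the neighbour on one side bears hydrogen alone, and the carbon beyond it holds the hydroxymethyl group. The neighbour on the other side is a fusion carbon shared by the two rings, and the carbon beside that, in the second ring, holds the dimethylamino group. The cyano group sits in that second ring too. Across the ring from N7 stands an amino nitrogen with the benzyl group, whose own ring carries a methoxy group and a chlorine. On the other partner, C8 holds three hydrogens and Cl5, and that is all.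

What has to change? N7-C8 forms and C8-Cl5 breaks. In the product N7 carries a formal positive charge and Cl5 is chloride. In kind, the step is a displacement of halide from an alkyl halide by a pyridine-type nitrogen.

Open points for me: how long are the two bonds at the saddle point, how far has each changed there, which partner gives up charge, and how high is the barrier?

For scale, the computation shows C8-Cl5 of length 1.79 Å at the path's reactant end and N7-C8 measuring 1.49 Å in the path's last minimum. The computed saddle point has an N7-C8 distance of 1.88 Å and C8-Cl5 at 2.41 Å at the saddle. And how is C8 lined up between its two partners? The structure has N7-C8-Cl5 at 178° at the saddle point.

Now the bond orders. Note that GFN2-xTB gave charges and Wiberg bond orders. The saddle point carries N7-C8 with a bond order of 0.48 in the transition state and C8-Cl5 with a bond order of 0.42.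

Which way does the charge go? The substrate has given up charge at the saddle point, and the chloromethane has taken up charge at the saddle point.

Last open point, the height.

Both geometries and energies stem from the neural network potential OrbMol v2.

One convention: the zero is the two partners' complex, with gas-phase electronic energy, unless noted.

The step comes out with a barrier of 42.7 kcal/mol. The path was followed from one initial conformer. The potential aims to copy ωB97M-V in def2-TZVPD.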